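`Cl/[CH:2]=[CH:1]\[CH:8]=[CH2:3].COC(=O)[C:6](F)=[CH2:4]`

The forecaster thought at once of a ring closure in one step, and it reasoned that electron density would flow from the four-carbon chain into the double bond that carries the ester group and the fluorine. The forecaster reasoned that the chlorine on C2 would make the reactive shape of the chain costly to reach. The forecaster judged the pairing of the chlorine-bearing end with the unsubstituted carbon C4 to be the less natural one electronically, and it thought that the fully substituted C6 would be awkward to approach. Both effects should push the barrier above that of an unsubstituted pair, the forecaster concluded. On the geometry, the forecaster argued that C4 would accept electron density most readily, so that the contact to C2 should be the tighter of the two and the one to C6 should stay long. With one contact long and the ring still open, the forecaster expected a geometry closer to the separated molecules than to the product.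

What has to be settled before any of this can be tested? To begin with, who is who: partner A is `[CH2:3]=[CH:8]/[CH:1]=[CH:2]\Cl`, which bears C1, C2, C3 and C8, and partner B is `[CH2:4]=[C:6](F)C(=O)OC`, which bears C4 and C6. As drawn, the whole change is `Cl/[CH:2]=[CH:1]\[CH:8]=[CH2:3].COC(=O)[C:6](F)=[CH2:4]>>COC(=O)[C@@:6]1(F)[CH2:3][CH:8]=[CH:1][C@H:2](Cl)[CH2:4]1`. Two new bonds close a six-membered ring in the product: C3-C6 forms and C2-C4 forms. C8-C1 rises to a double bond. C3-C8 drops to a single bond, C1-C2 drops to a single bond, and C6-C4 drops to a single bond.

How many stages does the path have? According to the calculation, the path has a single stage, and the saddle point, whose reacting atoms form a ring of six in an endo arrangement, with the ester carbonyl group s-cis to the C6-C4 double bond, carries a single imaginary frequency of 514i cm-1.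

How long are the two new contacts there? The optimised structure has a C3-C6 distance of 2.43 Å at the transition state. On this distance, the forecast of 2.50 Å for C3-C6 is 0.07 Å longer than the calculated value and counts as a hit. The other contact needs its own number, and the same structure shows a C2-C4 distance of 2.11 Å. The forecast of 2.15 Å for C2-C4 is 0.04 Å longer than the calculated value and counts as a hit. For scale, the finished ring has a C3-C6 distance of 1.55 Å at the product end of the path and a C2-C4 distance of 1.53 Å.

A distance alone does not say how much of a bond exists. What does? A word on definitions comes in here: charges are IAO charges and bond orders are Wiberg bond orders in the IAO basis, at B3LYP-D3(BJ)/def2-SVP. By that yardstick the bond order of C2-C4 at the transition state, 0.44, is larger than that of C3-C6, 0.25. Counted as progress, C3-C6 has made 26% of its change in bond order at the transition state, and C2-C4 has made 43% of its change in bond order. For the pair, the two forming bonds have made 35% of their change in bond order on average, and the analysis assigns a synchronicity of 0.75 at the transition state. As to where on the path the saddle point lies, the blind forecast that the transition state would be early holds: this is an early transition state.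

Which way does charge move? The orbital energies come into play: the gap from the HOMO of partner B to the LUMO of partner A at B3LYP-D3(BJ)/def2-SVP, 6.3 eV, is larger than the gap from the HOMO of partner A to the LUMO of partner B at B3LYP-D3(BJ)/def2-SVP, 4.9 eV. At the saddle point itself, partner A has given up 0.07 e of charge at the transition state.

How high is the climb, and what is it made of? The convention has to stand before the numbers: barriers are counted from the separated molecules; unless something else is named they are given in electronic energy, in the gas phase, at M06-2X/def2-TZVP//B3LYP-D3(BJ)/def2-SVP. Splitting the climb into parts, the electronic distortion energy of partner A at B3LYP-D3(BJ)/def2-SVP in the gas phase, 23.5 kcal/mol, is larger than that of partner B, 10.0 kcal/mol. Against these costs stands an electronic interaction energy of -16.5 kcal/mol between the two distorted partners at the transition state at B3LYP-D3(BJ)/def2-SVP in the gas phase. At the level of the geometry the result is a barrier of 17.1 kcal/mol in electronic energy above the separated molecules at B3LYP-D3(BJ)/def2-SVP in the gas phase. What lies on the far side of the saddle point? The ring closure comes with a -46.3 kcal/mol reaction energy in electronic energy between the separate, relaxed molecules of the two sides at M06-2X/def2-TZVP//B3LYP-D3(BJ)/def2-SVP in the gas phase. The climb itself comes out as a barrier of 24.1 kcal/mol in electronic energy above the separated molecules at M06-2X/def2-TZVP//B3LYP-D3(BJ)/def2-SVP in the gas phase. Set against it, the blind forecast of 19.0 kcal/mol for the barrier in electronic energy above the separated molecules at M06-2X/def2-TZVP//B3LYP-D3(BJ)/def2-SVP in the gas phase lies 5.1 kcal/mol under the calculated value.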